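`[BH3-:4][NH3+:3].CC(C)OC[C:1](C)=[O:9]`

I start with what is drawn. Ammonia borane, `[BH3-:4][NH3+:3]`, meets a ketone in both reactions. In each ketone, C1 carries O9, a methyl group and a methylene. Only the group on that methylene changes. In `C[C:1](=[O:9])COC(C)C` it is an isopropoxy group, with its ether oxygen bonded straight to the methylene. In `C[C:1](=[O:9])CC1OCCO1` it is a cyclic acetal group, joined through its carbon. Its two oxygens stand one atom further out. The change touches no reacting atom, then; it sits beyond the neighbour of C1.

I write down what must happen. H4-C1 and H3-O9 form. B4-H4 and H3-N3 break. C1-O9 drops to a single bond.

Now the forecast. The forecaster reasoned that the ether oxygen would pull electron density from C1 and make it a better hydride acceptor. It expected the acetal oxygens to pull the same way through an additional carbon, and that this pull would be weaker. The forecaster also pictured a second hydrogen on N3 reaching the ether oxygen for an extra contact. It expected the isopropoxy member to have the lower barrier, and it guessed a figure for the gap.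

I go to the energies. Unless something else is named, an energy here is an electronic energy at ωB97M-V/def2-TZVP on geometries from B3LYP-D3(BJ)/def2-SVP in the gas phase, and a barrier is counted from the separated molecules. The blind forecast that the isopropoxy member would have the lower barrier holds: the barrier in electronic energy above the separated molecules at ωB97M-V/def2-TZVP//B3LYP-D3(BJ)/def2-SVP in the gas phase for the 1,3-dioxolan-2-yl member, 7.0 kcal/mol, is higher than that for the isopropoxy member, 5.6 kcal/mol. Turning to the size of the gap, the blind forecast of 1.5 kcal/mol for the gap by which the isopropoxy member would lie below the other, both barriers taken in electronic energy above the separated molecules at ωB97M-V/def2-TZVP//B3LYP-D3(BJ)/def2-SVP in the gas phase, came out 0.1 kcal/mol too large, which counts as a hit. From one member to the other, the barrier in electronic energy above the separated molecules at ωB97M-V/def2-TZVP//B3LYP-D3(BJ)/def2-SVP in the gas phase of the isopropoxy member lies 1.4 kcal/mol below that of the 1,3-dioxolan-2-yl member.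

Next I look inside each transition state. The charges are IAO charges and the bond orders are of Wiberg's kind, in the IAO basis, at B3LYP-D3(BJ)/def2-SVP. How far along is the step at that point? The transition state is early in both members.

I take the hydride's path, B4-H4 and H4-C1, one member at a time. At the transition state of the isopropoxy member, B4-H4 and H4-C1 are about equally far along. Likewise, at the transition state of the 1,3-dioxolan-2-yl member, B4-H4 and H4-C1 are about equally far along.

Then I turn to the proton's path, H3-N3 and H3-O9. H3-O9 and H3-N3 are about equally far along at the transition state of the isopropoxy member. Likewise, at the transition state of the 1,3-dioxolan-2-yl member, H3-O9 and H3-N3 are about equally far along.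

I set the distances and charges side by side. The two members are about the same in the H3-O9 distance, the H4-C1 distance, the H3-N3 distance, the B4-H4 distance, the charge on H3, the charge on N3, the charge on B4, the charge on H4, the charge on C1 and the charge on O9, all at the transition state.

Now I go to the end of the step. The reaction energy in electronic energy between the separate, relaxed molecules of the two sides at ωB97M-V/def2-TZVP//B3LYP-D3(BJ)/def2-SVP in the gas phase for the isopropoxy member, -23.2 kcal/mol, is lower than that for the 1,3-dioxolan-2-yl member, -21.4 kcal/mol.

One check remains, with the functional of the geometries. The isopropoxy member shows a barrier for the isopropoxy member of -0.2 kcal/mol in electronic energy above the separated molecules at B3LYP-D3(BJ)/def2-SVP in the gas phase. The other member shows a barrier for the 1,3-dioxolan-2-yl member of 0.8 kcal/mol in electronic energy above the separated molecules at B3LYP-D3(BJ)/def2-SVP in the gas phase.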